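What do the drawn structures tell before any energy is known? The diene `[CH2:5]=[CH:3]/[CH:9]=[CH:4]/F` carries fluorine on its terminal carbon C4, while its other terminus C5 is a plain methylene end. In the ring ketone `O=C1[CH:1]=[C:6](Cl)CCC1`, C6 bears chlorine and C1 stands next to the carbonyl carbon. C5-C1 forms and C4-C6 forms, and the product `O=C1CCC[C@@]2(Cl)[C@@H](F)C=CC[C@@H]12` holds a new six-membered ring fused to the old one. The reacting atoms form a ring of six at the saddle point, and the path is the endo one.

How high would one place the barrier from this alone? The forecaster reasoned that the carbonyl group helps the ring ketone as a reaction partner. It reasoned that the chlorine on C6 and the fluorine on C4 would make the junction of these two substituted carbons costly, and that the diene would first have to reach its less comfortable shape. The barrier was expected to lie somewhat above that of simple, well-disposed cases. For the reaction energy the forecaster argued that trading two pi bonds for two sigma bonds should release energy, and it thought that the quaternary chlorinated carbon beside the fluorinated one would temper that release.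

A barrier means nothing until its convention is fixed: energies are given in electronic energy at ωB97M-V/def2-TZVP//B3LYP-D3(BJ)/def2-SVP in the gas phase, unless something else is named, and a barrier is counted from the separated molecules. The calculation finds a 23.4 kcal/mol barrier in electronic energy above the separated molecules at ωB97M-V/def2-TZVP//B3LYP-D3(BJ)/def2-SVP in the gas phase. On the height, the blind forecast of 21.0 kcal/mol for the barrier in electronic energy above the separated molecules at ωB97M-V/def2-TZVP//B3LYP-D3(BJ)/def2-SVP in the gas phase lies 2.4 kcal/mol under the calculated value. The two sides of the equation are linked by a reaction energy in electronic energy between the separate, relaxed molecules of the two sides at ωB97M-V/def2-TZVP//B3LYP-D3(BJ)/def2-SVP in the gas phase that comes to -43.3 kcal/mol. The blind forecast of -28.0 kcal/mol for the reaction energy in electronic energy between the separate, relaxed molecules of the two sides at ωB97M-V/def2-TZVP//B3LYP-D3(BJ)/def2-SVP in the gas phase lies 15.3 kcal/mol over the calculated value.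

Which kind of energy is meant? As a first correction, going from electronic energy to electronic energy with zero-point energy at B3LYP-D3(BJ)/def2-SVP in the gas phase raises the barrier, counted from the separated molecules, by 1.7 kcal/mol. One rung on, going from electronic energy to enthalpy at B3LYP-D3(BJ)/def2-SVP in the gas phase moves the barrier, counted from the separated molecules, by 0.8 kcal/mol, which counts as about the same. The free energy of activation is the difference in free energy between the saddle point and the chosen starting point, thermal and entropic terms included. With the low modes treated and the standard state chosen, the same saddle point carries a 37.5 kcal/mol barrier in free energy (low modes after Grimme, 1 M) above the separated molecules at ωB97M-V/def2-TZVP//B3LYP-D3(BJ)/def2-SVP in the gas phase.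

From where is the count taken? With the other zero the computed value is a 26.0 kcal/mol barrier in electronic energy above the complex of the two partners at ωB97M-V/def2-TZVP//B3LYP-D3(BJ)/def2-SVP in the gas phase. At the level of the geometry, counted from the complex of the two partners the barrier in electronic energy at B3LYP-D3(BJ)/def2-SVP in the gas phase is 4.9 kcal/mol higher than counted from the separated molecules. The depth of the complex is no sharp number here: in a double-zeta basis close partners borrow each other's basis functions, and that lowers both the complex and the transition state by a few kcal/mol against the separated molecules.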